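Start with what sits on the reacting atoms, and keep your eye on the left-hand structure: `CCC[C:1](=[O:9])[N:4](C)[Si:7](C)(C)C>>CCC/[C:1]([O:9][Si:7](C)(C)C)=[N:4]\C`. On the left, C1 is a carbonyl carbon. It carries a propyl group, a double bond to O9 and a single bond to N4. What sits on N4? A methyl group and a trimethylsilyl group, joined through Si7, so this nitrogen has three substituents and no hydrogen.

Now look at the right-hand side. C1 still carries its propyl group, but O9 now holds Si7, and N4 holds only C1 and its methyl group. Where has the silicon gone? From nitrogen to oxygen, across C1. Both of these atoms are bonded to C1 on the left, so Si7 passes between two neighbours of one carbon.

Let us do the bookkeeping, as you would on the board. What happens at silicon? Si7-N4 breaks and Si7-O9 forms. What happens at C1? N4-C1 rises to a double bond and C1-O9 drops to a single bond. Nothing enters and nothing leaves, and both sides have the same atoms, so reactant and product are isomers. No formal charge is drawn on either side. One group and one double bond change place, and that is the whole step.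

How high is the pass between these two structures? No structure was relaxed in a solvent: each number there rests on single points at the gas-phase geometries and is set against the gas phase; energies are electronic, at B3LYP-D3(BJ)/def2-SVP, the barrier counted from the minimum at the reactant end of the path; 0.5 kcal/mol or less counts as about the same. For this transfer of Si7 from N4 to O9, the calculation finds a barrier of 17.8 kcal/mol in the gas phase. Si7 keeps its three methyl groups on both sides of the arrow. The conductor-like model raises the barrier by 0.8 kcal/mol in acetonitrile and raises it by 0.4 kcal/mol in toluene: the second counts as about the same as in the gas phase. The propyl group stays on C1 in both drawn structures. SMD raises the barrier by 0.2 kcal/mol in acetonitrile and lowers it by 0.1 kcal/mol in toluene: both count as about the same as in the gas phase. The methyl group likewise stays on N4. The two continuum models part most for acetonitrile: SMD gives a barrier 0.6 kcal/mol lower than the conductor-like model. C1 remains bonded to both N4 and O9 on each side of the arrow. By charge is meant the IAO charge. The labelled atoms are the carbonyl carbon C1, the nitrogen N4, the silicon Si7 and the carbonyl oxygen O9 as drawn: Si7-O9 forms, Si7-N4 breaks, N4-C1 rises to a double bond and C1-O9 drops to a single bond. Signs aside, the labelled atoms bear about as much charge at the transition state as at the reactant end of the path. In every 100 steps computed alike whose labelled atoms bear about as much charge, signs aside, at the transition state, acetonitrile in the conductor-like model lowers the barrier in 51, raises it in 16 and leaves it about the same in 33: this step belongs to the 16 with the higher barrier; in SMD acetonitrile leaves this step's barrier about the same.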